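The diene `C/[CH:9]=[CH:4]/[CH:5]=[CH2:3]` carries a methyl group on C9, while C3 at its other end is a bare methylene end. In the aldehyde `FC(F)C[CH:7]=[O:8]`, C7 bears one hydrogen and a methylene group, and that methylene group leads on to a difluoromethyl group. The step as drawn is `C/[CH:9]=[CH:4]/[CH:5]=[CH2:3].FC(F)C[CH:7]=[O:8]>>C[C@@H:9]1[CH:4]=[CH:5][CH2:3][C@@H:7](CC(F)F)[O:8]1`. As drawn, from left to right, this step is a hetero-Diels-Alder reaction of a diene with a heterodienophile. As drawn, C3-C7 forms and C9-O8 forms, C7-O8 drops to a single bond, C3-C5 and C4-C9 drop to single bonds, and C5-C4 rises to a double bond. The drawn product has a six-membered ring containing O8.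

From these structures one would expect the aldehyde to be a weaker partner than an electron-poor alkene. The forecaster reasoned that the carbon-oxygen pi bond was strong and that overlap between the two systems would be less favourable, so the barrier should stand noticeably above that of an activated all-carbon reaction. The difluoromethyl group should help a little through inductive withdrawal, though the forecaster judged the effect to be slight for want of conjugation. The methyl group would add somewhat to the donor ability of the diene. The forecaster reasoned that two new sigma bonds would come at the expense of one carbon-oxygen and one carbon-carbon pi bond. The step should be clearly downhill, yet it should release less than an all-carbon case because the carbonyl pi bond given up would be strong.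

Here the level is ωB97M-V/def2-TZVP//B3LYP-D3(BJ)/def2-SVP in the gas phase, energies are told in electronic energy and a barrier is measured from the separated molecules, save where something else is named. The calculation finds a 21.3 kcal/mol barrier at ωB97M-V/def2-TZVP//B3LYP-D3(BJ)/def2-SVP in the gas phase, in electronic energy, above the separated molecules. The blind forecast of 25.0 kcal/mol for the barrier in electronic energy above the separated molecules at ωB97M-V/def2-TZVP//B3LYP-D3(BJ)/def2-SVP in the gas phase was 3.7 kcal/mol too high.

That figure is one kind of energy among several for the same saddle point. Zero-point vibration is the next thing to bring in, and the saddle point then shows a 23.9 kcal/mol barrier at ωB97M-V/def2-TZVP//B3LYP-D3(BJ)/def2-SVP in the gas phase, in electronic energy with zero-point energy, above the separated molecules. The enthalpy of activation is the enthalpy difference between the saddle point and its starting molecules, which takes in vibrational and thermal energy on top of the electronic term. For this kind of energy the calculation returns a 22.7 kcal/mol barrier at ωB97M-V/def2-TZVP//B3LYP-D3(BJ)/def2-SVP in the gas phase, in enthalpy, above the separated molecules. The next kind is free energy, and the barrier, counted from the separated molecules, rises by 16.4 kcal/mol when free energy (harmonic, 1 atm) takes the place of electronic energy at B3LYP-D3(BJ)/def2-SVP in the gas phase. Two further choices attach to free energy: the treatment of low modes and the standard state. With the low modes after Grimme, the saddle point shows a 38.0 kcal/mol barrier at ωB97M-V/def2-TZVP//B3LYP-D3(BJ)/def2-SVP in the gas phase, in free energy (low modes after Grimme, 1 atm), above the separated molecules. Keeping the harmonic treatment and changing the standard state yields a 35.8 kcal/mol barrier at ωB97M-V/def2-TZVP//B3LYP-D3(BJ)/def2-SVP in the gas phase, in free energy (harmonic, 1 M), above the separated molecules. Applying both choices, the step shows a 36.1 kcal/mol barrier at ωB97M-V/def2-TZVP//B3LYP-D3(BJ)/def2-SVP in the gas phase, in free energy (low modes after Grimme, 1 M), above the separated molecules.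

The step leads to the product `C[C@@H]1C=CC[C@@H](CC(F)F)O1`. The calculation reaches a -30.7 kcal/mol reaction energy at ωB97M-V/def2-TZVP//B3LYP-D3(BJ)/def2-SVP in the gas phase, in electronic energy, between the separate, relaxed molecules of the two sides. The blind forecast of -18.0 kcal/mol for the reaction energy in electronic energy between the separate, relaxed molecules of the two sides at ωB97M-V/def2-TZVP//B3LYP-D3(BJ)/def2-SVP in the gas phase was 12.7 kcal/mol too high. The path carries a -25.0 kcal/mol reaction energy at B3LYP-D3(BJ)/def2-SVP in the gas phase, in electronic energy, between the minima at the two ends of the path. It also carries a -28.1 kcal/mol reaction energy at ωB97M-V/def2-TZVP//B3LYP-D3(BJ)/def2-SVP in the gas phase, in electronic energy, between the minima at the two ends of the path.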